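What a forecaster could see in this case was the drawing of the step, the bonds that change, the level and the medium; it could see no number of the calculation, neither an energy nor a distance nor a bond order. The step as drawn is `C[C@@:9]12[N:1]=[N:2][C@@H:5](C(C3CC3)=[CH:6]1)[N:3]=[N:10]2>>C[c:9]1[n:1][n:2][cH:5]c(C2CC2)[cH:6]1.[N:3]#[N:10]`. As drawn, from left to right, this step is a retro-Diels-Alder loss of dinitrogen from the bicyclic adduct of an azine and an alkyne.

The reactant is a bicycle with two bridgehead carbons, C9 and C5. C9 is bonded to the methyl carbon, N1, C6 and N10; C5 is bonded to N2, N3, a hydrogen and the carbon that bears the cyclopropyl group. Three two-atom bridges join the bridgeheads: N1 and N2, then C6 and the carbon with the cyclopropyl group, then N3 and N10. Each bridge holds one double bond as drawn. The bonds that break are C9-N10 and N3-C5. The bridge of N3 and N10 leaves as `N#N`. What remains is the six-membered ring of `Cc1cc(C2CC2)cnn1`, which still carries the methyl and cyclopropyl groups. The questions are how high the barrier stands, how long the two breaking bonds are at the transition state, and how far along the path that state lies.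

From the structures alone one would expect a very large driving force, since a bridged framework would become an aromatic ring while dinitrogen would depart. The forecaster reasoned that so strongly exothermic a step should reach its transition state early. The forecaster judged that the same driving force should keep the barrier down. The two breaking bonds should stretch only part of the way toward separation. The forecaster argued that methyl-bearing C9 should stabilise developing radical or cationic character better than hydrogen-bearing C5. It reasoned that C9-N10 should therefore be the longer of the two bonds at the transition state.

The lengths can now be set against the optimised structures, bond by bond, starting at the methyl-bearing bridgehead. The calculation has C9-N10 measuring 1.53 Å at the reactant end of the path, then C9-N10 measuring 1.70 Å at the transition state. The forecast of 2.05 Å for C9-N10 came out 0.35 Å too long. The second breaking bond lies at the bridgehead with the hydrogen. Here the optimised structures show N3-C5 measuring 1.52 Å at the reactant end of the path, then N3-C5 measuring 1.67 Å at the transition state. The forecast of 1.95 Å for N3-C5 came out 0.28 Å too long. Side by side, C9-N10 at the transition state, 1.70 Å, and N3-C5, 1.67 Å, are about the same.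

The next question is how much bonding each atom pair keeps. By bond order is meant the Wiberg bond order in the IAO basis, by charge the IAO charge, at B3LYP-D3(BJ)/def2-SVP. For the two breaking bonds, the bond order of C9-N10 at the transition state, 0.69, and that of N3-C5, 0.73, are about the same. Between the departing nitrogens the computed structure has an N10-N3 bond order of 2.19 at the transition state. Around the ring the same structure has a C9-N1 bond order of 1.02, a C9-C6 bond order of 1.08 and a C5-N2 bond order of 1.04. The pair N1 and N2 contributes an N2-N1 bond order of 1.82.

The charges of the departing pair come next. Here one finds N10 with a charge of -0.09 e at the reactant end of the path, then N10 with a charge of -0.06 e at the transition state. Its partner shows N3 with a charge of -0.09 e at the reactant end of the path, then N3 with a charge of -0.05 e at the transition state.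

How far along the path does the transition state lie? C9-N10 stands at 23% of its change in bond order, and N3-C5 stands at 21% of its change in bond order. On average the two breaking bonds stand at 22% of their change in bond order. The blind forecast that the transition state would be early holds: the transition state is early. Along the path the bonds change in one stage. On the relation between the two breaking bonds, along the path C9-N10 and N3-C5 change together, with a synchronicity of 0.96 at the transition state. C9-N10 and N3-C5 are about equally far along at the transition state.

That leaves the energies. For what comes next, unless something else is named, barriers are counted from the minimum at the reactant end of the path and given in electronic energy, in the gas phase, at ωB97X-D/def2-SVP//B3LYP-D3(BJ)/def2-SVP. The step as a whole carries a reaction energy of -61.8 kcal/mol at ωB97X-D/def2-SVP//B3LYP-D3(BJ)/def2-SVP in the gas phase, in electronic energy, between the minima at the two ends of the path. How far does a continuum medium move the barrier? At B3LYP-D3(BJ)/def2-SVP, in electronic energy, the SMD (solvation model based on density) continuum model of acetonitrile in place of the gas phase moves the barrier, counted from the reactant at its lowest located minimum, by 0.2 kcal/mol: the two values count as about the same. At B3LYP-D3(BJ)/def2-SVP, in electronic energy, the SMD (solvation model based on density) continuum model of toluene in place of the gas phase moves the barrier, counted from the reactant at its lowest located minimum, by 0.1 kcal/mol: the two values count as about the same.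

The last question is the height of the barrier itself, method by method. Level after level on the same structures (the saddle point and the minima on both sides, from B3LYP-D3(BJ)/def2-SVP), the barrier in electronic energy above the minimum at the reactant end of the path in the gas phase reads 1.2 kcal/mol at B3LYP-D3(BJ)/def2-SVP, 2.5 kcal/mol at PBE0-D3(BJ)/def2-SVP, 2.1 kcal/mol at ωB97M-V/def2-TZVP, 2.3 kcal/mol at ωB97X-D/6-311+G(d,p) and 2.6 kcal/mol at ωB97X-D/def2-SVP. The blind forecast of 8.0 kcal/mol for the barrier in electronic energy above the minimum at the reactant end of the path at ωB97X-D/def2-SVP//B3LYP-D3(BJ)/def2-SVP in the gas phase came out 5.4 kcal/mol too high.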